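Let us put the step on the board: `C([C:3]1C[C@H](C(=O)N)[C@H](c2cccs2)N1C(=O)c1ccc(cc1)C(C)(C)C)C(C)C.C(OC)(=O)[CH:8]=[CH2:1]>>c1(ccc(C(N2[C@:3](CC(C)C)([CH2:1][CH:8]C(OC)=O)C[C@H](C(=O)N)[C@@H]2c2cccs2)=O)cc1)C(C)(C)C`. One bond has to form, C3-C1, and we see none drawn as breaking. C1-C8 drops to a single bond. The change drawn is an addition of a carbon radical to an alkene that bears an acceptor group.

Now, what sits on the reacting atoms? The substrate holds a five-membered ring with one nitrogen in it. That nitrogen carries a benzoyl group with a tert-butyl substituent on its ring. C3 is the carbon drawn with the unpaired electron, and it is bonded to that nitrogen, to a ring methylene and to an isobutyl chain. On the methyl acrylate, C1 is the methylene end and C8 bears the ester group. In the product, C8 carries the unpaired electron.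

We have three questions on the board. How close are C3 and C1 at the transition state? How far has C1-C8 stretched there? And what does the step cost in energy?

The new bond stands with a C3-C1 length of 2.21 Å at the saddle point, against C3-C1 at 1.57 Å in the path's last minimum. Across the three pictures, the alkene bond shows a C1-C8 length of 1.33 Å at the path's reactant end, then C1-C8 at 1.36 Å at the transition state and C1-C8 at 1.48 Å at the product end of the path.

For the energies, counting starts at the two partners' complex, in gas-phase electronic energy. Both energies and geometries stem from OrbMol v2, which is a neural network potential. The calculation finds a barrier of 7.9 kcal/mol. On the product side we find a reaction energy of -11.8 kcal/mol from one end of the path to the other. The start is one located arrangement of the partners, in one conformer, which need not be the lowest. The potential approximates ωB97M-V with def2-TZVPD. The drawing leaves out a hydrogen bond from a hydrogen on nitrogen of the substrate to a carbonyl oxygen of the methyl acrylate, present at the saddle point and at the end.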